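`[CH2:3]=[N+:1]=[N-:2].CC[C:7](C(=O)OC)=[CH2:6]`

Let us start from the bonds. Two new bonds have to be made: C3-C7 forms, and N2-C6 forms. Nothing on the board has to break outright. On the left we draw `[CH2:3]=[N+:1]=[N-:2]`, three atoms in a row with the methylene end at C3, the formal positive charge on N1 and the formal negative charge on N2. Beside it we draw `CC[C:7](C(=O)OC)=[CH2:6]`, where C7 carries both the ethyl group and the methyl ester group and C6 is a plain methylene end.

Now we join them up. C3 goes to the substituted carbon C7, and the terminal nitrogen N2 goes to C6. In the drawn product `CC[C@:7]1(C(=O)OC)[CH2:3][N:1]=[N:2][CH2:6]1` the bond C3-N1 drops to a single bond, and C7-C6 drops to a single bond as well. The formal charges on the two nitrogens are gone, and N1 and N2 are joined by a double bond. At the saddle point the reacting atoms C3, N1, N2, C6 and C7 form a ring of five atoms, and the ester carbonyl group is s-cis to the reacting C7-C6 double bond.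

That is all the drawing tells us. What does it cost to bring the two molecules to that saddle point? And how does the answer depend on the level we ask? We need a convention before any number goes on the board: the level is B3LYP-D3(BJ)/def2-SVP in the gas phase and the energies are given in electronic energy, unless something else is named; a barrier is counted from the separated molecules.

On its own geometries, the calculation finds a 10.8 kcal/mol barrier in electronic energy above the separated molecules at B3LYP-D3(BJ)/def2-SVP in the gas phase. For the whole step we write next to it a -31.1 kcal/mol reaction energy in electronic energy between the separate, relaxed molecules of the two sides at B3LYP-D3(BJ)/def2-SVP in the gas phase.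

Now we optimise nothing anew and put the same questions to the next name on our list. What comes out is a 13.4 kcal/mol barrier in electronic energy above the separated molecules at B3LYP-D3(BJ)/def2-TZVP//B3LYP-D3(BJ)/def2-SVP in the gas phase. Written as a shift, set against B3LYP-D3(BJ)/def2-SVP, B3LYP-D3(BJ)/def2-TZVP//B3LYP-D3(BJ)/def2-SVP raises the barrier, counted from the separated molecules, by 2.6 kcal/mol, both in electronic energy in the gas phase. The step as a whole has a -27.0 kcal/mol reaction energy in electronic energy between the separate, relaxed molecules of the two sides at B3LYP-D3(BJ)/def2-TZVP//B3LYP-D3(BJ)/def2-SVP in the gas phase.

The remaining level on our list gets the same treatment. For the climb we note a 13.2 kcal/mol barrier in electronic energy above the separated molecules at M06-2X/6-311+G(d,p)//B3LYP-D3(BJ)/def2-SVP in the gas phase. For the step as a whole the entry is a -36.3 kcal/mol reaction energy in electronic energy between the separate, relaxed molecules of the two sides at M06-2X/6-311+G(d,p)//B3LYP-D3(BJ)/def2-SVP in the gas phase. As for the shift, set against B3LYP-D3(BJ)/def2-SVP, M06-2X/6-311+G(d,p)//B3LYP-D3(BJ)/def2-SVP raises the barrier, counted from the separated molecules, by 2.4 kcal/mol, both in electronic energy in the gas phase.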